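In `COC(=O)[C:1]#[N+:7][N-:9]C.c1csc([CH:5]=[O:3])c1>>COC(=O)[C:1]1=[N:7][N:9](C)[C@H:5](c2cccs2)[O:3]1`, two bonds have to be made, C1-O3 and N9-C5. No bond breaks as drawn: C1-N7 drops from a triple to a double bond, and O3-C5 drops from a double to a single bond. As drawn, from left to right, this step is a 1,3-dipolar cycloaddition of a nitrile imine to a carbonyl group. The nitrile imine is `C[N-:9][N+:7]#[C:1]C(=O)OC`, an open chain of three atoms, C1, N7 and N9, in which N7 carries the formal positive charge and N9 the formal negative charge. C1 bears a methyl ester group, attached through the carbonyl carbon of the ester, and N9 bears a methyl group. The partner is `[O:3]=[CH:5]c1cccs1`, an aldehyde: O3 is its carbonyl oxygen, and its carbonyl carbon C5 carries one hydrogen and is attached to a thiophene ring at a ring carbon next to sulfur. The product is `COC(=O)[C:1]1=[N:7][N:9](C)[C@H:5](c2cccs2)[O:3]1`, a molecule without formal charges, built on a five-membered ring that runs O3, C1, N7, N9, C5 and back to O3. In this ring C1 has three neighbours: O3, N7 and the carbonyl carbon of the ester. N9 is bonded to N7, C5 and its methyl carbon. C5 has four different neighbours, namely O3, N9, the thiophene ring and hydrogen, and the drawing gives this stereocentre a defined configuration. Reaction energies are differences between the separate, relaxed molecules of the two sides; electronic energies in the gas phase are used throughout; both levels are run on one set of geometries, from B3LYP-D3(BJ)/def2-SVP. The reaction energy of this step is -49.6 kcal/mol at M06-2X/def2-TZVP, -52.3 kcal/mol at ωB97M-V/def2-TZVP; the shift is -2.7 kcal/mol. For this class (67 counted steps), shifts run from -2.9 kcal/mol to -1.3 kcal/mol in eight cases of ten, with a median of -2.0 kcal/mol; this step is among those counted and lies inside that span. With a further step of this class in hand, take 2.0 kcal/mol off its reaction energy at M06-2X/def2-TZVP to estimate the one at ωB97M-V/def2-TZVP, usually to within 0.9 kcal/mol, as far as that span reaches from the median; such a margin covers the move from one level to the other and says nothing of the error left at the second. On this step: -49.6 kcal/mol less 2.0 kcal/mol gives -51.6 kcal/mol; the value computed at ωB97M-V/def2-TZVP is -52.3 kcal/mol, a gap of 0.7 kcal/mol, inside the margin.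

How often such an estimate holds was counted on some computed cases of the class; for further cases it may hold less often.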